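The bonds that have to be made and broken carry the atom labels of the reaction as drawn, `C[Si](C)(C)[c:4]1[cH:2][cH:7]oc(=O)[cH:8]1.FC(F)[C:6]#[CH:9]>>C[Si](C)(C)[C:4]1=[CH:2][C@H:7]2OC(=O)[C@@H:8]1[C:6](C(F)F)=[CH:9]2`. As drawn, from left to right, this step is a Diels-Alder reaction of a 2-pyrone with an alkyne.

The pyrone is `C[Si](C)(C)[c:4]1[cH:2][cH:7]oc(=O)[cH:8]1`, a six-membered ring of five carbons and one oxygen, with a carbonyl group on a carbon next to that oxygen. Its four reacting carbons run in the order C8, C4, C2, C7. C7 bears a hydrogen and is bonded to the ring oxygen. C8 bears a hydrogen and is bonded to the carbonyl carbon. C4 bears the trimethylsilyl group, and C2 bears a hydrogen. The alkyne is `[CH:9]#[C:6]C(F)F`: C9 is its terminal carbon and bears a hydrogen, and C6 bears the difluoromethyl group.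

Two bonds form between the molecules, and no bond breaks. C8-C6 joins the pyrone carbon beside the carbonyl carbon to the alkyne carbon with the difluoromethyl group. C7-C9 joins the pyrone carbon beside the ring oxygen to the terminal alkyne carbon. Within the pyrone ring, C8-C4 drops to a single bond, C2-C7 drops to a single bond, and C4-C2 rises to a double bond. C6-C9 drops from a triple to a double bond.

The product `C[Si](C)(C)[C:4]1=[CH:2][C@@H:7]2[CH:9]=[C:6](C(F)F)[C@H:8]1C(=O)O2` is bicyclic. Its new six-membered carbon ring consists of C8, C4, C2, C7, C9 and C6, and the ester link of the pyrone spans C7 and C8, which are now bridgeheads. The two silyl- and fluorine-bearing substituents stay on C4 and C6, each now an alkene carbon.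

The geometries come from B3LYP-D3(BJ)/def2-SVP; the barriers, electronic energies in the gas phase, count from the separated molecules. -0.6 kcal/mol: by so much this step's barrier moves from M06-2X/def2-TZVP, 18.9 kcal/mol, to ωB97M-V/def2-TZVP, 18.3 kcal/mol. For that change the class's median is -0.6 kcal/mol over 77 steps computed alike; eight of ten lie between -0.9 kcal/mol and +0.1 kcal/mol; this step lies inside that span. What to allow for on a next step of this class computed alike: 0.7 kcal/mol around the barrier at M06-2X/def2-TZVP with the class's median added, as in eight of ten or more of these steps. For this step too the sum came within the allowance: 18.3 kcal/mol, 0.0 kcal/mol from its barrier at ωB97M-V/def2-TZVP; with nothing added the two barriers lie 0.6 kcal/mol apart; this step is one of the 77 steps counted.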